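On seeing the two structures, the forecaster thought of an insertion: the carbonyl group of one reactant would have to wedge itself into a carbon-carbon single bond of the other. Let us put the drawing on the board so that we all look at the same thing. The reactants are `[O:7]=[CH2:8]` and `[H]/N=[CH:1]\[CH:9]=C=C`, and the product is `[H]/N=[CH:1]\[O:7][CH2:8][CH:9]=C=C`. Reading the labels, C1 is the imine carbon and C9 is the neighbouring carbon that begins the allene; O7 and C8 are the oxygen and the carbon of the carbonyl partner. Between the drawings, C8-C9 forms, C1-O7 forms and C1-C9 breaks, while C8-O7 drops to a single bond. The four reacting atoms make a ring of four atoms at the transition state.

Now the reasoning from the structures alone. The forecaster argued that a four-membered arrangement would give poor orbital overlap. It reasoned that the bond to be cleaved joins two unsaturated carbons and should be strong, and that conjugation between the imine and the allene would strengthen it further. The forecaster judged that the pi system at C1 could accept density from the oxygen lone pair, which should ease the climb somewhat. It also thought that C9 could use the allene pi bond to attack C8. Even with these two helps, the barrier was expected to stay in the range of forced insertions into carbon-carbon bonds. The forecaster assumed a step close to thermoneutral with such a barrier, so the transition state should be central, with all changing bonds stretched. For the two new contacts, the forecaster pictured attack of C9 on the carbonyl carbon as the more advanced event. It reasoned that bonds to oxygen are intrinsically shorter, so the oxygen contact should come out at a distance close to the carbon one while being a comparably partial bond.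

The saddle point and the energies are the RGD1 data set's: electronic energies at B3LYP-D3/TZVP in the gas phase, each side as the set optimised it, each molecule on its own. The set assigned the saddle point to this reaction with a trained classifier and reports no path followed from it at a DFT level. Bond orders (Wiberg, IAO basis) and IAO charges are ours, at B3LYP-D3(BJ)/def2-SVP on the set's geometries.

We take the geometry of the four-membered ring to begin with. For the new carbon-carbon contact the optimised saddle point has C8-C9 at 1.73 Å at the transition state, and the forecast of 1.95 Å for C8-C9 was 0.22 Å too long. Next to it on the board goes the oxygen contact, where we find C1-O7 at 1.93 Å. The forecast of 1.90 Å for C1-O7 was 0.03 Å too short, which counts as a hit. The bond that breaks completes the picture, with C1-C9 at 1.84 Å.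

Lengths of different kinds of bond are awkward to set side by side, so we turn to bond orders. The analysis assigns a C8-C9 bond order of 0.65 and a C1-O7 bond order of 0.36. The breaking bond shows a C1-C9 bond order of 0.53, and the carbonyl bond keeps a C8-O7 bond order of 1.25. Expressed as shares of each bond's change: C8-C9 has made 65% of its change in bond order, C1-O7 has made 34% of its change in bond order, and C1-C9 has made 50% of its change in bond order. Comparing the two new bonds, at the transition state, C1-O7 is less advanced than C8-C9. That is the order the forecaster pictured, but the gap is wider than its guess of comparably partial bonds implied. How evenly the changes are spread is captured by a synchronicity of 0.84 at the transition state. Over the whole ring, the three forming and breaking bonds have made 50% of their change in bond order on average at the transition state. On where that places the saddle point between the two sides, the blind forecast that the transition state would be central holds: the transition state is central.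

What remains is the energy. The balance between the two sides of the equation is a -16.3 kcal/mol reaction energy. At this level, measured from the separate reactants, the step is more downhill than the nearly thermoneutral one the forecaster assumed. For the way back we write down a reverse barrier of 82.8 kcal/mol above the product. In the forward direction the calculation gives a barrier above the separate reactants that comes to 66.5 kcal/mol, and the blind forecast of 86.0 kcal/mol for the barrier was 19.5 kcal/mol too high.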